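Could you walk me through this step, `CC(C)(C)[C:10]1=[C:2](C(F)F)[C:3](=[O:7])[C:1](=[O:9])[O:4]1>>CC(C)(C)[C:10]([C:2](C(F)F)=[C:3]=[O:7])=[O:4].[C-:1]#[O+:9]`: which bonds go, in what sequence, and how high is the climb?

Gladly, and we start with the drawing. The ring of the reactant has five atoms, four carbons and one oxygen. C10 carries the tert-butyl group and is bonded to the ring oxygen O4. Next to it, C2 carries the difluoromethyl group and is joined to C10 by the ring double bond. C3 is the next ring carbon, with O7 as its carbonyl oxygen. C1 stands between C3 and O4 in the ring, with O9 as its carbonyl oxygen. So the two carbonyl carbons C3 and C1 sit side by side.

As drawn, from left to right, this step is a loss of carbon monoxide from a furan-2,3-dione to an alpha-oxoketene.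

On the right of the arrow stand `CC(C)(C)[C:10](=[O:4])[C:2](=[C:3]=[O:7])C(F)F` and `[C-:1]#[O+:9]`, and C1 has left with O9. Comparing the two sides, two bonds break: O4-C1 and C1-C3. O4-C10 rises to a double bond, C3-C2 rises to a double bond, C1-O9 rises to a triple bond, and C2-C10 drops to a single bond.

What would one expect from the structures alone? The forecaster reasoned that C1-C3 should be the weaker of the two breaking bonds as a link between two electron-poor carbonyl carbons. The forecaster argued that stretching C1-C3 would let electron density from C3 flow into the growing ketene bond to C2. It reasoned that positive character at C10 would pass onto O4 and that this would loosen O4-C1. The tert-butyl group on C10 was expected to favour this ordering by stabilising that positive character. The forecaster concluded that C1-C3 would lengthen first and that O4-C1 would follow. The forecaster judged the barrier from the cost of breaking a ring carbon-carbon bond between two carbonyl groups. The transition state should lie about midway, with C1-C3 largely broken and O4-C1 noticeably stretched. The whole process should pass over a single saddle, and the forecaster pictured the second bond finishing its cleavage on the way down.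

Now let us walk along the path that the calculation traces. What follows is electronic energy at B3LYP-D3(BJ)/def2-SVP in the gas phase wherever nothing else is named, with each barrier counted from the minimum at the reactant end of the path. Bond orders are Wiberg bond orders in the IAO basis and charges are IAO charges.

Watch C1 on the climb, and with it the two bonds that tie it into the ring. 26% into the stretch of the path in which the bonds change, the electronic energy at B3LYP-D3(BJ)/def2-SVP in the gas phase stands at 25.3 kcal/mol above the minimum at the reactant end of the path; O4-C1 is 1.83 Å long (bond order 0.48), C1-C3 is 1.79 Å long (0.68). How far along is each of these bonds in its change? O4-C1 is half changed at 26% of the stretch of the path in which the bonds change, and C1-C3 is half changed at 43% of that stretch. As to the sequence, the blind forecast that C1-C3 would change before O4-C1 along the path does not hold: along the path O4-C1 changes before C1-C3.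

Where along this stretch does the saddle point stand? The transition state lies at 57% of the stretch of the path in which the bonds change. The blind forecast that the transition state would be central does not hold: judged by how far the bond changes have come, the transition state is late.

How high is it? The climb to it comes out as a barrier of 34.4 kcal/mol in electronic energy above the minimum at the reactant end of the path at B3LYP-D3(BJ)/def2-SVP in the gas phase. Beside it stands a barrier of 33.1 kcal/mol in electronic energy above the minimum at the reactant end of the path at ωB97M-V/def2-TZVP//B3LYP-D3(BJ)/def2-SVP in the gas phase. On the height, the blind forecast of 31.0 kcal/mol for the barrier in electronic energy above the minimum at the reactant end of the path at B3LYP-D3(BJ)/def2-SVP in the gas phase lies 3.4 kcal/mol under the calculated value.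

And the profile as a whole? The blind forecast that the path would run in one stage holds: the path runs in one stage.

Now go on past the saddle point and return to the same two bonds around C1. 75% into the stretch of the path in which the bonds change, the electronic energy at B3LYP-D3(BJ)/def2-SVP in the gas phase stands at 33.1 kcal/mol above the minimum at the reactant end of the path; O4-C1 is 2.33 Å long (bond order 0.11), C1-C3 is 2.43 Å long (0.13). The point at 75% of that stretch is not the path's end: its energy stands 10.2 kcal/mol above the minimum at the product end of the path. The step carries a 22.9 kcal/mol reaction energy in electronic energy between the minima at the two ends of the path at B3LYP-D3(BJ)/def2-SVP in the gas phase. With the geometries unchanged, a better level, ωB97M-V/def2-TZVP, gives this step a reaction energy of +15.8 kcal/mol.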